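At the reactant end of the path stand two molecules, and anyone planning this step starts by reading them. The step as drawn is `C/[C:5](C1OCCO1)=[S+:1]\[O-:3].FC(F)(F)[CH:6]=[CH2:4]>>C[C@:5]1(C2OCCO2)[S:1][O:3][C@H:6](C(F)(F)F)[CH2:4]1`. As drawn, from left to right, this step is a 1,3-dipolar cycloaddition of a sulfine (a thiocarbonyl oxide) to an alkene. In `C/[C:5](C1OCCO1)=[S+:1]\[O-:3]`, C5 carries a methyl group and a five-membered ring with two oxygens, and C5 is double-bonded to S1. S1 is bonded to O3, with a formal plus charge on S1 and a formal minus charge on O3. In `FC(F)(F)[CH:6]=[CH2:4]`, C6 carries the trifluoromethyl group, C4 is the methylene end, and a double bond joins the two.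

Now the other side of the arrow. The product `C[C@@:5]1(C2OCCO2)[CH2:4][C@@H:6](C(F)(F)F)[O:3][S:1]1` is one five-membered ring that runs C5, S1, O3, C6, C4 and back to C5, and the formal charges are gone. O3 ends up on the carbon with the trifluoromethyl group, and the methylene end on the carbon with the methyl group. C5-C4 forms, O3-C6 forms, C5-S1 drops to a single bond and C4-C6 drops to a single bond. The methyl group, the trifluoromethyl group and the ring with two oxygens stay as they are.

Four things are open for a chemist who wants to run this: where the transition state lies, how high the barrier is, how the two new bonds share out the path, and in how many stages the path runs.

For what comes, energies are given in electronic energy at B3LYP-D3(BJ)/def2-SVP in the gas phase, unless something else is named, and a barrier is counted from the complex of the two partners. In the same way, by bond order is meant the Wiberg bond order in the IAO basis.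

Watch C5 and C4, then O3 and C6, the two pairs of atoms that end up bonded. 26% into the stretch of the path in which the bonds change, the electronic energy at B3LYP-D3(BJ)/def2-SVP in the gas phase stands at 16.4 kcal/mol above the complex of the two partners; C5-C4 is 2.41 Å long (bond order 0.18), O3-C6 is 2.37 Å long (0.15).

Where does the transition state lie? The transition state comes at 45% of the stretch of the path in which the bonds change. Judged by how far the bond changes have come, the transition state is early.

How high is the barrier? The climb comes out as a barrier of 19.4 kcal/mol in electronic energy above the complex of the two partners at B3LYP-D3(BJ)/def2-SVP in the gas phase. Next to that comes a barrier of 28.0 kcal/mol in electronic energy above the complex of the two partners at ωB97M-V/def2-TZVP//B3LYP-D3(BJ)/def2-SVP in the gas phase.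

Do C5-C4 and O3-C6 change together or one after the other? C5-C4 reaches half of its change at 51% of the stretch of the path in which the bonds change, and O3-C6 reaches half of its change at 59% of that stretch.

In how many stages does the path run? The path runs in one stage.

Back to C5-C4 and O3-C6, the two bonds that form. 76% into the stretch of the path in which the bonds change, the electronic energy at B3LYP-D3(BJ)/def2-SVP in the gas phase stands at 3.5 kcal/mol above the complex of the two partners; C5-C4 is 1.80 Å long (bond order 0.84), O3-C6 is 1.88 Å long (0.71).

The point at 76% of that stretch is not the path's end: its energy stands 38.7 kcal/mol above the minimum at the product end of the path. Over the whole step the calculation finds a reaction energy of -35.2 kcal/mol in electronic energy between the minima at the two ends of the path at B3LYP-D3(BJ)/def2-SVP in the gas phase. A basis as small as def2-SVP describes oxidised sulfur poorly. This step's reaction energy is better taken from ωB97M-V/def2-TZVP, which on the same geometries gives -30.5 kcal/mol.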